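`CC[c:9]1[n:11][n:5][cH:10][n:2][n:6]1.[CH:4]#[CH:3]>>CC[C@@:9]12[N:11]=[N:5][C@@H:10]([N:2]=[N:6]1)[CH:3]=[CH:4]2`

`CC[c:9]1[n:11][n:5][cH:10][n:2][n:6]1.CO[C:3]#[CH:4]>>CC[C@:9]12[N:11]=[N:5][C@H:10]([N:2]=[N:6]1)[C:3](OC)=[CH:4]2`

The two reactions shown share their class: either one, taken from left to right as drawn, is a Diels-Alder reaction of an azine with an alkyne.

One change between the two structures: the hydrogen on C3 in the hydrogen member is a methoxy group in the methoxy member. For both members, the left-hand side is two molecules. One is a six-membered ring of four nitrogens (N11, N5, N2, N6) and two carbons, with an ethyl group on C9 and a hydrogen on C10. The other is the alkyne C4-C3. The right-hand side is one molecule, a bicycle with C9 and C10 as bridgeheads, joined by three two-atom bridges: N11-N5, N6-N2 and C4-C3. Two bonds form, C9-C4 and C10-C3, and as drawn no bond between labelled atoms is gone. C9-N6, C9-N11, N2-C10 and N5-C10 each drop to a single bond. N6-N2 and N11-N5 each rise to a double bond. C4-C3 goes from triple to double. Note for later: the methoxy group sits directly on C3, an atom whose bonds change. On the left C3 is an alkyne carbon; on the right it is an alkene carbon bonded to the bridgehead C10.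

Which member has the lower, that is the more negative, reaction energy is said only for differences above 1.0 kcal/mol; the same structures, optimised at B3LYP-D3(BJ)/def2-SVP, are used for both kinds of energy, and the harmonic frequencies come from that level; what is compared throughout is the reaction energy at B3LYP-D3(BJ)/def2-SVP in the gas phase; right-hand side less left-hand side, taken between the separate, relaxed molecules of the two sides: that is either member's reaction energy; in the free energies the temperature is 298.15 K and each molecule is an ideal gas at 1 atm; a product that is one molecule has less free motion than the two reactants had, and only the free energy counts that loss of entropy.

In electronic energy the reaction energy of the hydrogen member is -42.0 kcal/mol and that of the methoxy member -48.3 kcal/mol, so that the methoxy member lies 6.3 kcal/mol lower.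

For the reaction energy in free energy the calculation returns -25.8 kcal/mol for the hydrogen member and -29.6 kcal/mol for the methoxy member, so that the methoxy member lies 3.8 kcal/mol lower.

The methoxy member's reaction energy less the hydrogen member's equals the energy of an exchange on paper, in which the methoxy member's reaction runs forwards and the hydrogen member's backwards.

As the kind of energy changes, the hydrogen member's reaction energy shifts by +16.2 kcal/mol, the methoxy member's by +18.7 kcal/mol; the difference reads -6.3 kcal/mol in electronic energy and -3.8 kcal/mol in free energy and so changes by 2.5 kcal/mol.

In this class, where 100 pairs of 84 reactions are counted, a pair's difference changes by a median of 1.0 kcal/mol, against 16.9 kcal/mol for a reaction energy alone, both as sizes; in eight pairs out of ten the change is 1.6 kcal/mol or less; 82 pairs can be ranked in electronic energy, and in free energy the ranking is unchanged in 77, reversed in none and lost, as too close, in 5; the pairs counted for the class include this pair.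

For a pair of the class that was not counted, no correction is applied: the difference in electronic energy is taken over in free energy, and eight times out of ten that misses by 1.6 kcal/mol or less; in 77 of the 82 ranked pairs the lower member stays the same; a difference changes by 1.0 kcal/mol in the median, a reaction energy on its own shifts by 16.9 kcal/mol: at least twice as much; what is measured is the change of the kind of energy, not the error of the harmonic treatment.

For this pair the rule is off by 2.5 kcal/mol, a miss outside the 1.6 kcal/mol that covers eight pairs in ten; the ranking is the same both times: the methoxy member lies lower in electronic energy and in free energy.

How often such an estimate holds was counted on some computed cases of the class; for further cases it may hold less often.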